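Start with what hangs on the reacting atoms. In the diazo compound `C[CH:8]=[N+:3]=[N-:1]`, C8 carries one methyl group and one hydrogen and is double-bonded to N3, and N3 is double-bonded in turn to the end nitrogen N1; N3 carries a formal plus charge and N1 a formal minus charge. In the thiocarbonyl partner `C[C:9](C)=[S:4]`, C9 carries two methyl groups and is double-bonded to S4. Neither partner has any other functional group on it, so the methyl groups and that one hydrogen are all there is to look at around the reacting atoms. The change as drawn is `C[CH:8]=[N+:3]=[N-:1].C[C:9](C)=[S:4]>>C[C@@H:8]1[N:3]=[N:1][C:9](C)(C)[S:4]1`. The step drawn here, read from left to right, is a 1,3-dipolar cycloaddition of a diazo compound to a thiocarbonyl group.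

Reading the product, C8 is now bonded to S4 and N1 to C9, so a ring closes through C8, N3, N1, C9 and S4: five atoms. Two bonds form, C8-S4 and N1-C9. C8-N3 drops to a single bond, and S4-C9 drops to a single bond. C8 keeps its methyl group and its hydrogen, and C9 keeps both of its methyl groups. The link between N3 and N1 is drawn double on both sides, and the product carries no formal charges. The drawings leave open how high the climb is and in what order the new bonds are made.

For the numbers, the level is B3LYP-D3(BJ)/def2-SVP in the gas phase and the energies are given in electronic energy, unless something else is named; a barrier is counted from the complex of the two partners. For the bonds, the bond orders are of Wiberg's kind, in the IAO basis. Take the two pairs of atoms that end up bonded, C8 with S4 and N1 with C9: at 2% of the stretch of the path in which the bonds change the electronic energy at B3LYP-D3(BJ)/def2-SVP in the gas phase is 1.8 kcal/mol above the complex of the two partners, with C8-S4 at 2.89 Å (bond order 0.07), N1-C9 at 2.67 Å (0.07).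

Where on the path does the transition state lie? The transition state comes at 40% of the stretch of the path in which the bonds change. How high does it stand? The climb comes out as a barrier of 6.1 kcal/mol in electronic energy above the complex of the two partners at B3LYP-D3(BJ)/def2-SVP in the gas phase. A second method on the same structures gives a barrier of 7.3 kcal/mol in electronic energy above the complex of the two partners at ωB97M-V/def2-TZVP//B3LYP-D3(BJ)/def2-SVP in the gas phase. How far have the two forming bonds come at that point? The two forming bonds have made 29% of their change in bond order at the transition state, on average: by that measure (under 40% early, over 60% late) it is early; where it lies on the way, in per cent of the stretch, is another measure. Which of the two, C8-S4 or N1-C9, has come further there? C8-S4 and N1-C9 are about equally far along at the transition state. And along the whole path, do they change together or one after the other? Along the path C8-S4 and N1-C9 change together. Where does each of them pass its midpoint? C8-S4 is half changed at 54% of the stretch of the path in which the bonds change, and N1-C9 is half changed at 57% of that stretch. The path has a single stage.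

Look at C8-S4 and N1-C9 again: at 50% of the stretch of the path in which the bonds change the electronic energy at B3LYP-D3(BJ)/def2-SVP in the gas phase is 5.0 kcal/mol above the complex of the two partners, with C8-S4 at 2.41 Å (bond order 0.43), N1-C9 at 2.13 Å (0.41). The point at 50% of that stretch is not the path's end: its energy stands 31.3 kcal/mol above the minimum at the product end of the path. The step as drawn comes out with a -26.3 kcal/mol reaction energy in electronic energy between the minima at the two ends of the path at B3LYP-D3(BJ)/def2-SVP in the gas phase. With the geometries unchanged, a better level, ωB97M-V/def2-TZVP, gives this step a reaction energy of -34.0 kcal/mol.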